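The bonds at stake in `C[Si](C)(C)C[C:1]1=[CH:6][C@:10]2(C)[N:2]=[N:8][C@H:11]1[N:9]=[N:4]2>>C[Si](C)(C)C[c:1]1[cH:11][n:8][n:2][c:10](C)[cH:6]1.[N:9]#[N:4]` are C10-N4 and N9-C11: both break, and the right-hand side shows no new connection between atoms. In the reactant, C10 and C11 are bridgeheads, linked by three two-atom bridges: C6 and C1, N2 and N8, N4 and N9, each drawn with a double bond. C10 carries the methyl group, C1 carries the trimethylsilylmethyl group, and C6 and C11 carry one hydrogen each. Cutting C10-N4 and N9-C11 releases the N4-N9 bridge as a molecule of its own, in which N4-N9 is drawn as a triple bond. What remains is a six-membered ring running through C1, C6, C10, N2, N8 and C11, the structure `Cc1cc(C[Si](C)(C)C)cnn1`, whose two ring nitrogens stand next to each other.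

The step drawn here, read from left to right, is a retro-Diels-Alder loss of dinitrogen from the bicyclic adduct of an azine and an alkyne.

The drawn structures name the bonds; the height of the barrier has to come from the calculation. The saddle point and the minima on both sides were optimised at B3LYP-D3(BJ)/def2-SVP, and ωB97M-V/def2-TZVP and ωB97X-D/def2-SVP enter as single points on those structures. How high does the saddle point lie above the bicyclic reactant? How far apart do the three levels put that number for this one step? And what energy separates the two sides of the reaction at each level?

Unless something else is named, an energy here is an electronic energy at B3LYP-D3(BJ)/def2-SVP in the gas phase and a barrier is counted from the reactant at its lowest located minimum. The shifts come ahead of the values, and the first single-point level to take is the one with the triple-zeta basis set. With B3LYP-D3(BJ)/def2-SVP as the reference, ωB97M-V/def2-TZVP//B3LYP-D3(BJ)/def2-SVP moves the barrier, counted from the reactant at its lowest located minimum, by no more than 0.9 kcal/mol, in electronic energy in the gas phase: the two values count as about the same. The other single-point level comes next. With B3LYP-D3(BJ)/def2-SVP as the reference, ωB97X-D/def2-SVP//B3LYP-D3(BJ)/def2-SVP gives a barrier, counted from the reactant at its lowest located minimum, that is 1.6 kcal/mol higher, in electronic energy in the gas phase.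

Now the barriers themselves, beginning with the level of the geometry. For the loss of dinitrogen from this adduct, keeping the structures of the saddle point and of the minima on both sides as B3LYP-D3(BJ)/def2-SVP gave them, the barrier in electronic energy above the reactant at its lowest located minimum in the gas phase is 1.2 kcal/mol at B3LYP-D3(BJ)/def2-SVP, 2.1 kcal/mol at ωB97M-V/def2-TZVP and 2.8 kcal/mol at ωB97X-D/def2-SVP.

The other end of the path remains: the reactant against the two separate products. At the level of the geometry, the calculation arrives at a reaction energy that comes to -58.9 kcal/mol between the separate, relaxed molecules of the two sides, in electronic energy at B3LYP-D3(BJ)/def2-SVP in the gas phase. The first single-point level yields a reaction energy that comes to -61.3 kcal/mol between the separate, relaxed molecules of the two sides, in electronic energy at ωB97M-V/def2-TZVP//B3LYP-D3(BJ)/def2-SVP in the gas phase. The second yields a reaction energy that comes to -58.7 kcal/mol between the separate, relaxed molecules of the two sides, in electronic energy at ωB97X-D/def2-SVP//B3LYP-D3(BJ)/def2-SVP in the gas phase.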